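Start at the reactant end of the path, where no bond has begun to change and the two molecules are still as drawn. The reaction on the page is `[CH:5]#[N+:1][NH-:2].C1CC([CH:4]=[CH2:9])C1>>C1CC([C@@H:4]2[NH:2][N:1]=[CH:5][CH2:9]2)C1`. As drawn, from left to right, this step is a 1,3-dipolar cycloaddition of a nitrile imine to an alkene.

The nitrile imine `[CH:5]#[N+:1][NH-:2]` is a chain of three heavy atoms: C5, N1 and N2. C5 is joined to N1 by a triple bond, and N1 is joined to N2 by a single bond. N1 carries the formal plus charge and N2 the formal minus charge. Each end of the chain, C5 and N2, bears one hydrogen and nothing else, while N1 in the middle bears no hydrogen. The alkene `[CH2:9]=[CH:4]C1CCC1` has its double bond between C4 and C9. C9 is a methylene end with two hydrogens. C4 bears one hydrogen and a cyclobutyl group, a four-membered carbon ring attached through one of its ring carbons. The alkene therefore carries its one substituent on C4, and C9 has none.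

Now read the labels across the arrow. C5 ends up on C9, and N2 ends up on C4. Two bonds form, C5-C9 and N2-C4, and no bond breaks outright. The triple bond C5-N1 drops to a double bond, and the double bond C9-C4 drops to a single bond. N1-N2 is drawn single on both sides of the arrow. At the saddle point the reacting atoms form a ring of five atoms.

The product `[CH:5]1=[N:1][NH:2][C@@H:4](C2CCC2)[CH2:9]1` is a five-membered ring that runs C4, N2, N1, C5, C9 and back to C4. Its two nitrogens are neighbours. N2 keeps its hydrogen, and N1 is double-bonded to C5, which keeps its hydrogen too. C9 is now a ring methylene between C5 and C4. The drawn product has no formal charges. C4 now carries N2, C9, the cyclobutyl group and a hydrogen, and it is drawn as a stereocentre with one fixed hand. The four-membered ring is the same on both sides of the arrow, and in the product it stands on C4, next to N2. The two bonds to watch along the path are C5-C9 and N2-C4.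

Energies are electronic, at B3LYP-D3(BJ)/def2-SVP in the gas phase, counted from the complex of the two partners; how far a bond has come means the share made of its change in Wiberg bond order between the path's two ends. 9.9 kcal/mol up to the saddle point, -57.9 kcal/mol from end to end of the path. At the saddle point C5-C9 measures 2.28 Å (bond order 0.28) and N2-C4 measures 2.49 Å (bond order 0.20). 24%: so far, on the mean, the two forming bonds have come at the saddle point; over 273 steps of the class, computed alike, the median is 23%, and the middle eight tenths run from 19% to 26%: this step lies inside that span. Up to a reaction energy of -56.0 kcal/mol, their median, these steps make up the more downhill half, with saddle points at a median of 22%; the other half at 25%: in this class the bonds have come less far at the saddle points of the more downhill steps; this step is of the more downhill half. The 87 classes computed alike, cut in three by their median reaction energies: in the most downhill third (-107.9 kcal/mol to -31.5 kcal/mol) the classes' saddle points lie at a median of 27%, in the middle third at 39%, in the third at the uphill end (-9.5 kcal/mol to +39.7 kcal/mol) at 51%; this step's class, at -56.0 kcal/mol, is of the first third; for related steps textbooks know this direction, the more downhill the earlier the saddle point, as the Hammond postulate. A next step of this step's class has 4 points to allow for around the class's median: eight of ten or more of its steps keep within that; less far the more downhill that next step is.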